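In `CC[C:8](=[O:4])/[C:3](C(F)F)=[C:9](/C)[O:2][SiH:6](C)C>>CC/[C:8]([O:4][SiH:6](C)C)=[C:3](\C(F)F)[C:9](C)=[O:2]`, O4-Si6 has to be made and O2-Si6 has to be broken. As drawn, from left to right, this step is a 1,5-shift of a silyl group between the two oxygens of a silyl enol ether of a 1,3-dicarbonyl compound. The reactant holds three carbons between its two oxygens: O4 is doubly bonded to C8, C8 is singly bonded to C3, C3 is doubly bonded to C9, and C9 is singly bonded to O2. The five atoms O4, C8, C3, C9 and O2 thus form an open chain, with Si6 attached at its O2 end and with O4 free of any bond to silicon. C8 is a ketone carbon that also bears an ethyl group. C3, the middle carbon of the three, bears a difluoromethyl group, whose carbon carries two fluorines and one hydrogen. C9 bears a methyl group as well as O2. Si6 is bonded to O2 and otherwise carries one hydrogen and two methyl groups. None of the atoms bears a formal charge, on either side of the reaction. The ethyl, methyl and difluoromethyl groups keep their places on the carbon chain, and the hydrogen and the two methyl groups remain on silicon. Along the chain, C8-C3 rises to a double bond and C9-O2 rises to a double bond, while O4-C8 drops to a single bond and C3-C9 drops to a single bond. The product therefore has its silyl group on O4, and C9 is now a ketone carbon. Electronic energies in the gas phase, barriers from the reactant at its lowest located minimum; both levels on geometries from B3LYP-D3(BJ)/def2-SVP. Between M06-2X/def2-TZVP and ωB97M-V/def2-TZVP this step's barrier moves by -2.3 kcal/mol: from 8.5 kcal/mol to 6.2 kcal/mol. For that change the class's median is -1.3 kcal/mol over 96 steps computed alike; eight of ten lie between -1.8 kcal/mol and -0.6 kcal/mol; this step lies under the lower end of that span. Add the class's median to a barrier at M06-2X/def2-TZVP: in eight of ten or more of these steps the sum lay within 0.7 kcal/mol of the barrier at ωB97M-V/def2-TZVP; on a next step of the class allow for as much. For this step the sum did not come within the allowance: 7.2 kcal/mol, 1.0 kcal/mol from its barrier at ωB97M-V/def2-TZVP; taken as it is, the barrier at M06-2X/def2-TZVP misses that at ωB97M-V/def2-TZVP by 2.3 kcal/mol; this step is itself among the 96 steps counted.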